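In `[CH:4]#[N+:1][NH-:7].CC[C:9](C)=[CH2:3]>>CC[C@:9]1(C)[CH:4]=[N:1][NH:7][CH2:3]1`, the bonds to be made are C4-C9 and N7-C3, and none is broken outright. As drawn, from left to right, this step is a 1,3-dipolar cycloaddition of a nitrile imine to an alkene. One reactant, `[CH:4]#[N+:1][NH-:7]`, is an open chain of three heavy atoms: C4 carries one hydrogen and is triple-bonded to N1, N1 bears the formal positive charge, and N7 carries one hydrogen and the formal negative charge. The other reactant, `CC[C:9](C)=[CH2:3]`, is an alkene with a methylene end at C3; its inner alkene carbon, C9, carries one methyl and one ethyl group. The product, `CC[C@:9]1(C)[CH:4]=[N:1][NH:7][CH2:3]1`, is an uncharged five-membered ring running C9, C4, N1, N7, C3 and back to C9. C9-C3 drops to a single bond, and C4-N1 is drawn as a double bond in the ring. C9 is drawn as a stereocentre with one configuration.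
Each reaction energy is taken between the separate, relaxed molecules of the two sides; the geometries come from B3LYP-D3(BJ)/def2-SVP and stay the same at both levels; the energies are electronic, in the gas phase. The reaction energy of this step is -53.8 kcal/mol at B3LYP/def2-SVP, -60.4 kcal/mol at B3LYP-D3(BJ)/def2-SVP; the shift is -6.6 kcal/mol. Over 323 counted steps of this class, shifts run from -9.2 kcal/mol to -5.6 kcal/mol in eight cases of ten, with a median of -7.1 kcal/mol; this step, one of those counted, lies inside that span. Given a further step of the class, the estimate of the reaction energy at B3LYP-D3(BJ)/def2-SVP is the value at B3LYP/def2-SVP less 7.1 kcal/mol, allowing 2.1 kcal/mol, that span's farthest reach from its median; such a margin covers the move from one level to the other and says nothing of the error left at the second. Applied to this step, the rule turns -53.8 kcal/mol into -60.9 kcal/mol (less 7.1 kcal/mol); the calculation at B3LYP-D3(BJ)/def2-SVP has -60.4 kcal/mol, 0.5 kcal/mol away, inside the margin.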